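`C[C:8]#[N+:2][CH2-:1].COC(OC)[C:7]#[C:3]C`

Bonds C8-C3 and C1-C7 are the ones to look for in `C[C:8]#[N+:2][CH2-:1].COC(OC)[C:7]#[C:3]C>>COC(OC)[C:7]1=[C:3](C)[C:8](C)=[N:2][CH2:1]1`. As drawn, from left to right, this step is a 1,3-dipolar cycloaddition of a nitrile ylide to an alkyne.

On the left stand two molecules. The nitrile ylide `[CH2-:1][N+:2]#[C:8]C` has its reacting atoms in the chain C8, N2, C1. C8 carries a methyl group and is triple-bonded to N2, which bears a formal plus charge, and C1 is a methylene end with a formal minus charge. The alkyne `C[C:3]#[C:7]C(OC)OC` has C3 and C7 as the two carbons of its triple bond. C3 carries a methyl group, and C7 carries a carbon that bears two methoxy groups and one hydrogen.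

On the right stands one molecule, `COC(OC)[C:7]1=[C:3](C)[C:8](C)=[N:2][CH2:1]1`, a five-membered ring of C1, N2, C8, C3 and C7 with no formal charges. No bond is broken outright in the drawing, and every atom of the two molecules is present in the product. The new bond C8-C3 links two carbons that each carry a methyl group. The new bond C1-C7 links the methylene carbon to the alkyne carbon with the methoxy-bearing carbon on it. C3-C7, a triple bond in the alkyne, is a double bond in the ring, and a double bond joins C8 and N2 there as well.

By reaction energy is meant the difference between the separate, relaxed molecules of the two sides; electronic energies in the gas phase are used throughout; one set of geometries, optimised at B3LYP-D3(BJ)/def2-SVP, serves both levels. For this step the calculation gives a reaction energy of -94.5 kcal/mol at B3LYP-D3(BJ)/def2-SVP and of -97.7 kcal/mol at ωB97M-V/def2-TZVP: a shift of -3.2 kcal/mol. For this class (296 counted steps), shifts run from -4.5 kcal/mol to -2.2 kcal/mol in eight cases of ten, with a median of -2.9 kcal/mol; this step, one of those counted, lies inside that span. On a further step of the class, the class's rule gives its reaction energy at ωB97M-V/def2-TZVP as the one at B3LYP-D3(BJ)/def2-SVP less 2.9 kcal/mol, give or take 1.6 kcal/mol, that span's farthest reach from its median; what the margin covers is the shift's spread among the counted steps, not the error of either level. This step by the rule: -94.5 kcal/mol less 2.9 kcal/mol comes to -97.4 kcal/mol; the value computed at ωB97M-V/def2-TZVP is -97.7 kcal/mol, a gap of 0.3 kcal/mol, inside the margin.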